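Start with the drawn structure, `[H]/[N:1]=[C:3](/N)[CH2:2][CH2:7][NH2:9]`. C3 carries three things: the imine nitrogen N1, an amino group that takes no part, and the methylene C2. C2 is joined to a second methylene, C7, and C7 ends in the primary amine N9, which holds H9. The products are `N[C:3]([NH2:1])=[CH2:2]` and `[NH:9]=[CH2:7]`, so the chain is cut between its two methylene carbons.

Reading the bonds off the two sides is simple bookkeeping. N9-H9 breaks and N1-H9 forms, which moves the hydrogen from the amine end to the imine nitrogen. C2-C7 breaks. C7-N9 rises to a double bond, C2-C3 rises to a double bond, and C3-N1 drops to a single bond. Six bonds change in all, and at the saddle point the reacting atoms N1, C3, C2, C7, N9 and H9 form a ring of six atoms.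

Two fragments come from one molecule, with a carbon-carbon bond given up along the way. How high is the climb to that saddle point, and where do the products lie against the starting amidine? And how much does the answer move when the same structures are handed to another level?

One convention before any number: energies are given in electronic energy at B3LYP-D3(BJ)/def2-SVP in the gas phase, unless something else is named, and a barrier is counted from the minimum at the reactant end of the path. For the climb, the calculation gives a 43.2 kcal/mol barrier in electronic energy above the minimum at the reactant end of the path at B3LYP-D3(BJ)/def2-SVP in the gas phase. For the whole step it gives a 23.2 kcal/mol reaction energy in electronic energy between the minima at the two ends of the path at B3LYP-D3(BJ)/def2-SVP in the gas phase.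

Two further levels were applied as single points. From the next one the calculation gives a 48.7 kcal/mol barrier in electronic energy above the minimum at the reactant end of the path at M06-2X/def2-TZVP//B3LYP-D3(BJ)/def2-SVP in the gas phase. As for the shift, set against B3LYP-D3(BJ)/def2-SVP, M06-2X/def2-TZVP//B3LYP-D3(BJ)/def2-SVP raises the barrier, counted from the minimum at the reactant end of the path, by 5.4 kcal/mol, both in electronic energy in the gas phase. The step itself comes out with a 25.8 kcal/mol reaction energy in electronic energy between the minima at the two ends of the path at M06-2X/def2-TZVP//B3LYP-D3(BJ)/def2-SVP in the gas phase.

From the third level the calculation gives a 50.1 kcal/mol barrier in electronic energy above the minimum at the reactant end of the path at ωB97M-V/def2-TZVP//B3LYP-D3(BJ)/def2-SVP in the gas phase. The step comes out with a 25.4 kcal/mol reaction energy in electronic energy between the minima at the two ends of the path at ωB97M-V/def2-TZVP//B3LYP-D3(BJ)/def2-SVP in the gas phase. As for the shift in the climb, set against B3LYP-D3(BJ)/def2-SVP, ωB97M-V/def2-TZVP//B3LYP-D3(BJ)/def2-SVP raises the barrier, counted from the minimum at the reactant end of the path, by 6.9 kcal/mol, both in electronic energy in the gas phase.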